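Two bonds are at stake in the reaction `O=C(C(F)(F)F)/[CH:6]=[CH:5]\[O:1][CH2:8][CH:9]=[CH2:3]>>O=C(C(F)(F)F)[C@@H:6]([CH2:3][CH:9]=[CH2:8])[CH:5]=[O:1]`: C6-C3 forms and O1-C8 breaks. Read along the reactant, the labelled atoms make an open chain of six: the terminal methylene carbon C3, then C9, then the methylene carbon C8, the ether oxygen O1, and the vinyl carbons C5 and C6. The trifluoroacetyl group stands on C6, outside the chain, and keeps all its drawn bonds through the reaction. The two atoms that have to meet, C3 and C6, are the two ends of that chain, and each is one end of a carbon-carbon double bond: C9-C3 on the allyl side and C6-C5 on the vinyl side. O1-C8 is the middle bond of the chain, a single bond that holds the allyl part to the rest of the molecule.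

With O1-C8 lost, O1 has C5 as its one neighbour, and C5-O1 rises to a double bond: this is the aldehyde group of the product. C6-C5 drops to a single bond. On the other side, C8-C9 rises to a double bond and C9-C3 drops to a single bond. The allyl part thus changes ends: in the reactant it is bound through C8 to oxygen, in the product `[CH2:8]=[CH:9][CH2:3][C@@H:6]([CH:5]=[O:1])C(=O)C(F)(F)F` it is bound through C3 to carbon, and C8 is now the terminal methylene. In the product C6 carries four different groups, namely a hydrogen, the trifluoroacetyl group, the aldehyde carbon C5 and the allyl part, and it is drawn as a stereocentre. No atom bears a formal charge in either drawn structure. At the transition state the reacting atoms form a ring of six atoms, in a boat shape, with the carbonyl of the trifluoroacetyl group s-cis to the reacting C6-C5 double bond. What does it cost to reach that saddle point?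

Each number in a solvent rests on single points at the gas-phase geometries, in electronic energy at B3LYP-D3(BJ)/def2-SVP, and is set against the gas phase; the barrier is counted from the minimum at the reactant end of the path; up to 0.5 kcal/mol counts as about the same. For this rearrangement the calculation gives a barrier of 29.1 kcal/mol in the gas phase. With the conductor-like model, acetonitrile lowers the barrier by 2.5 kcal/mol; toluene lowers it by 1.4 kcal/mol. With SMD, acetonitrile lowers the barrier by 2.0 kcal/mol; toluene lowers it by 1.0 kcal/mol. For each solvent the two continuum models, the conductor-like one and SMD, give barriers within 0.5 kcal/mol of each other. By charge is meant the IAO charge. The labelled atoms are O1, C3, C5, C6, C8 and C9, the six atoms of the chain as drawn: at them C6-C3 forms, O1-C8 breaks, C5-O1 and C8-C9 rise to double bonds, and C6-C5 and C9-C3 drop to single bonds. At the transition state the labelled atoms bear 0.11 e more charge, signs aside, than at the reactant end of the path. Take 100 steps computed alike whose labelled atoms bear over 0.10 e more charge, signs aside, at the transition state: acetonitrile in the conductor-like model lowers the barrier in 64 of them, leaves it about the same in 20 and raises it in 16; this step is among the 64 with the lower barrier; in SMD acetonitrile lowers this step's barrier.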